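`[H]/N=[C:4](/C)[C:6](=C)/[N:9]=C(\C)O`

The bonds in question are C4-N9 and C6-C4, in the reaction `[H]/N=[C:4](/C)[C:6](=C)/[N:9]=C(\C)O>>[H]/N=[C:4](C)\[N+:9](=C(\C)O)[C-:6]=C`. A class here gathers steps in which the same bonds change; in this step a carbon-nitrogen bond forms and a carbon-carbon bond breaks; its fellow members are steps that start from one molecule, from two public data sets, recomputed here. Membership goes by the changing bonds and by which of them share an atom, not by what else the molecule bears; the largest member has 10 non-hydrogen atoms.

The reactant is an open chain with no ring in it. C4 is an imine carbon: it holds a methyl group, a double bond to a nitrogen that carries one hydrogen, and a single bond to C6. C6 stands in the middle of the chain; it bears a terminal methylene group through a carbon-carbon double bond, and it has single bonds to C4 and to N9. N9 has a double bond to a carbon that bears a methyl group and a hydroxyl group, and it carries no hydrogen of its own. C4 and N9 are both bonded to C6, so the new bond joins two atoms that share a neighbour. C4-N9 forms and C6-C4 breaks in the same step. In the product, N9 has three carbon neighbours and a formal positive charge, while C6, bonded now to N9 and the methylene carbon alone, bears a formal negative charge.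

Gas phase, electronic energies, barriers from the minimum at the reactant end of the path; the geometries come from B3LYP-D3(BJ)/def2-SVP. From M06-2X/def2-TZVP to ωB97M-V/def2-TZVP this step's barrier goes from 81.5 kcal/mol to 83.7 kcal/mol: by +2.2 kcal/mol. Over 297 steps of the class, computed alike, that change has a median of -0.6 kcal/mol; its middle eight tenths run from -1.4 kcal/mol to +2.3 kcal/mol: this step lies inside that span. Between M06-2X/def2-TZVP and ωB97M-V/def2-TZVP the class moves by -0.6 kcal/mol in the median, less than the scatter around it: what counts on a next step of this class computed alike is the allowance, 2.9 kcal/mol around the barrier at M06-2X/def2-TZVP with the median added: it held in eight of ten or more of these steps. Taken as it is, this step's barrier at M06-2X/def2-TZVP misses the one at ωB97M-V/def2-TZVP by 2.2 kcal/mol; once the median is added the distance is 2.8 kcal/mol (the sum: 80.9 kcal/mol): within the allowance; on this step the median added makes the miss larger, not smaller. The 297 steps counted include this step.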